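The forecaster's first thought on the drawing `[C:8]([O:7][C@@H:4](CN1CCC(C(O)(c2ccccc2)c2ccccc2)CC1)[CH2:2]Sc1ccc(O)cc1)(C)=[O:1]>>C[C:8](=[O:7])[OH:1].c1(C(O)(c2ccccc2)C2CCN(CC2)C/[CH:4]=[CH:2]/Sc2ccc(O)cc2)ccccc1` was that the carbonyl oxygen O1 would reach back to take H2 from C2, while O7-C4 would break and a double bond would develop between C2 and C4. In kind, the step is a loss of acetic acid from an acetate. In the reactant, C4 carries the acetate oxygen O7 and a methylene arm to the ring nitrogen, and C2 carries H2 and the sulfur of the arylthio group. In the alkene product, C2 and C4 are joined by a double bond, and acetic acid stands apart as the second product, in which C8-O1 has dropped to a single bond and C8-O7 has risen to a double bond.

The forecaster pictured a strongly polarized transition state. The acetate unit was thought to leave with much of a negative charge, and the forecaster reasoned that C4 would become cation-like. The forecaster judged that C4, a secondary carbon, would stabilize this positive character better than a primary centre. The aminomethyl arm was thought to work slightly against it. The forecaster argued that the sulfur on C2 should matter more and should make H2 more acidic. Conjugation with the arylthio group should also stabilize the developing double bond. The sulfur lone pair might assist the departure of the carboxylate from C4. The forecaster concluded that these effects would bring the barrier under that of an ordinary secondary acetate. The gas phase would offer the ion-pair-like transition state no stabilization, and the forecaster reasoned that the step would remain costly. The forecaster expected O7-C4 to be strongly stretched at the saddle point, reflecting advanced cleavage. H2 should sit between C2 and O1, and the forecaster guessed that it would lie slightly closer to O1 because the sulfur-activated hydrogen should move readily.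

Both geometries and energies stem from OrbMol v2 (a neural network potential). The potential was trained to match ωB97M-V/def2-TZVPD. A small network trained on similar steps at the potential's target DFT level corrected the electronic energies. Barriers count from the starting minimum, in gas-phase electronic energy. The height of the barrier is the opening question. The computation finds a 43.3 kcal/mol barrier, and the blind forecast of 43.0 kcal/mol for the barrier lies 0.3 kcal/mol under the calculated value. For the step as drawn, the other energy is a reaction energy that comes to 2.6 kcal/mol between the path's two minima, where the products remain together as one complex. A single starting conformer underlies the barrier.

The geometry comes next, beginning with the hydrogen. The reactant shows C2-H2 measuring 1.08 Å at the path's reactant end. The saddle point has C2-H2 measuring 1.31 Å. On the acid side, the product carries an O1-H2 separation of 0.98 Å at the product end of the path. The optimised transition state has O1-H2 at 1.31 Å at the transition state, and the guess of 1.28 Å for O1-H2 is 0.03 Å shorter than the calculated value.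

The bond orders are of Wiberg's kind, taken from GFN2-xTB. Around H2, the saddle point shows a bond order of 0.35 for O1-H2 at the saddle and a bond order of 0.46 for C2-H2. The acetate carbon C8 has a bond order of 1.41 for C8-O1 and a bond order of 1.49 for C8-O7. Between the two alkene carbons stands a bond order of 1.36 for C4-C2. The bond to the departing acetate oxygen comes with a bond order of 0.30 for O7-C4.

That leaves the length of the same bond. The reactant has O7-C4 of length 1.45 Å at the start of the path. In the computed saddle point there is O7-C4 measuring 2.01 Å at the saddle, and the guess of 2.10 Å for O7-C4 is 0.09 Å longer than the calculated value. Zero-point energy is missing from the electronic energies, while a hydrogen moves in this step.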